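`C=[CH:3][C:7](=[O:8])[NH:4]C`

Which bonds have to be made and broken among N4, C3, C7 and O8 in `C=[CH:3][C:7](=[O:8])[NH:4]C>>[O+:8]#[C-:7].C=[CH:3][NH:4]C`? Sorted by what happens to the bonds, this step stands with steps that start from one molecule, from a public data set, recomputed alike, in which likewise a carbon-nitrogen bond forms, a carbon-carbon bond breaks, a carbon-nitrogen bond breaks and a carbon-oxygen double bond becomes a triple bond. The sorting looks at the changing bonds and at which of them share an atom, at nothing beyond in the molecule; the members hold up to 10 non-hydrogen atoms.

Look at what you start from: one molecule, `C=[CH:3][C:7](=[O:8])[NH:4]C`, an amide that carries a vinyl group on its carbonyl carbon. That carbonyl carbon is C7. It bears O8 through a double bond and has single bonds to C3 and N4. What sits on C3? One hydrogen, and a double bond to a terminal methylene carbon. And on N4? One hydrogen and a methyl group.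

Now the changes. C7 stands between C3 and N4, and it has to part from both: C7-C3 breaks and N4-C7 breaks. N4-C3 forms, a bond that the reactant does not have. At the saddle point, three of the four labelled atoms form a ring, and the other lies outside it. What becomes of C7 and O8? They are the new small molecule, carbon monoxide, `[C-:7]#[O+:8]`: C7-O8, a double bond in the reactant, is a triple bond there, with a positive formal charge on O8 and a negative one on C7. The other product, `C=[CH:3][NH:4]C`, has N4 on C3 where C7 stood.

Gas phase, electronic energies, barriers from the minimum at the reactant end of the path; the geometries come from B3LYP-D3(BJ)/def2-SVP. +1.7 kcal/mol: by so much this step's barrier moves from B3LYP-D3(BJ)/def2-SVP, 96.6 kcal/mol, to ωB97M-V/def2-TZVP, 98.3 kcal/mol. For that change the class's median is 0.0 kcal/mol over 61 steps computed alike; eight of ten lie between -2.5 kcal/mol and +2.6 kcal/mol; this step lies inside that span. The class's median move is small, 0.0 kcal/mol, so it is the allowance that counts; what carries over to a next step computed alike is the barrier at B3LYP-D3(BJ)/def2-SVP plus the class's median, with an allowance of 2.6 kcal/mol, as an estimate of the barrier at ωB97M-V/def2-TZVP: the sum lay that near in eight of ten or more of the steps counted. This step's own two misses: 1.7 kcal/mol with nothing added, 1.7 kcal/mol with the median added (96.6 kcal/mol against 98.3 kcal/mol); the second is within the allowance. The 61 steps counted include this step.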